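`CCC[C:4](=[O:5])[CH:9]=[C:8]=[O:1].C[C:10]#[CH:3]>>CCC[c:4]1[o:5][c:10](C)[cH:3][c:8](=[O:1])[cH:9]1`

`CCC[C:4](=[O:5])[CH:9]=[C:8]=[O:1].CO[C:10]#[CH:3]>>CCC[c:4]1[o:5][c:10](OC)[cH:3][c:8](=[O:1])[cH:9]1`

The two reactions shown share their class: either one, taken from left to right as drawn, is a [4+2] cycloaddition of an alpha-oxoketene with an alkyne to a 4H-pyran-4-one.

Both reactions start from the same ketene partner and close the same ring skeleton. That partner stands on the left-hand side: a propyl chain sits on the carbonyl carbon C4, which carries O5; C4 is joined to C9, and C9 is double-bonded to the ketene carbon C8, which carries O1. Beside it stands a terminal alkyne, with C10 triple-bonded to C3 and a hydrogen on C3. The right-hand side is one molecule, a six-membered ring of O5, C10, C3, C8, C9 and C4, with O1 outside the ring on C8. Two new bonds appear in both members: O5-C10 forms and C8-C3 forms. With the ring drawn in alternating single and double bonds, O5-C4 drops to a single bond, C9-C8 drops to a single bond, C10-C3 drops to a double bond, and C4-C9 rises to a double bond. No bond is lost outright. The one group that changes stands on C10: a methyl group in the methyl member, and a methoxy group, joined through its own oxygen, in the methoxy member. It sits there on both sides, directly on an atom whose bonds change, and in the ring C10 lies between O5 and C3.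

The four numbers rest on the structures optimised at B3LYP-D3(BJ)/def2-SVP; for both members the reaction energy is taken between the separate, relaxed molecules of the two sides, right-hand side less left-hand side; lower means further towards the negative; at 1.0 kcal/mol or less apart, two reaction energies are too close to call; what is compared throughout is the electronic reaction energy in the gas phase.

At B3LYP-D3(BJ)/def2-SVP, -64.3 kcal/mol is computed as the reaction energy of the methyl member, -74.3 kcal/mol as that of the methoxy member, so that the methoxy member lies 10.0 kcal/mol lower.

Taken at B3LYP-D3(BJ)/def2-TZVP, the reaction energy is -56.8 kcal/mol in the methyl member's case and -67.1 kcal/mol in the methoxy member's: a difference of 10.3 kcal/mol, and the methoxy member lies lower.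

On paper, the methoxy member's reaction forwards and the methyl member's backwards add up to an exchange, whose energy is the methoxy member's reaction energy less the methyl member's.

The shifts from B3LYP-D3(BJ)/def2-SVP to B3LYP-D3(BJ)/def2-TZVP are +7.5 kcal/mol (the methyl member) and +7.2 kcal/mol (the methoxy member): the difference goes from -10.0 kcal/mol to -10.3 kcal/mol, a change of 0.3 kcal/mol.

The count for this class covers 333 pairs built from 229 reactions: this change of level shifts a reaction energy by 7.8 kcal/mol and the difference within a pair by 0.3 kcal/mol, median sizes; in eight pairs out of ten the difference changes by at most 0.7 kcal/mol; of 217 pairs with a lower member at B3LYP-D3(BJ)/def2-SVP, that member is still the lower at B3LYP-D3(BJ)/def2-TZVP in 210, the other one in none, and the call is too close in 7; this pair was itself counted.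

If the pair is a new one of this class, estimate the difference at B3LYP-D3(BJ)/def2-TZVP by the one at B3LYP-D3(BJ)/def2-SVP; eight times out of ten the two lie within 0.7 kcal/mol; the lower member stays the lower in 210 of 217 pairs that can be ranked; one reaction energy alone shifts by 7.8 kcal/mol in the median, at least double the 0.3 kcal/mol of a difference; the counts compare one setting with the other and give no verdict on either level.

For this pair the rule is off by 0.3 kcal/mol, a miss within the 0.7 kcal/mol that covers eight pairs in ten; and the methoxy member keeps the lower reaction energy from B3LYP-D3(BJ)/def2-SVP to B3LYP-D3(BJ)/def2-TZVP.

How often such an estimate holds was counted on some computed cases of the class; for further cases it may hold less often.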